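I start with what is drawn. The reactant is `C=C[C@@H](O)/C(N)=N/C`, with labels `C=[CH:5][C@@H:9](O)/[C:6](N)=[N:3]/C`. C9 is a saturated carbon. It carries a hydroxyl group, a hydrogen, the vinyl carbon C5 and the amidine carbon C6. C6 bears an amino group and is doubly bonded to N3. N3 carries a methyl group. C5 is the inner carbon of a vinyl group, with a terminal methylene next to it.

Now the product, `C=[CH:5][N:3](C)/[C:6](N)=[CH:9]/O`. The vinyl group sits on N3. C9 and C6 are drawn with a double bond, and the hydroxyl group is still on C9. I commit to the bookkeeping. C5-N3 forms. C9-C5 breaks. C9-C6 rises to a double bond. C6-N3 drops to a single bond. The reacting atoms C5, C9, C6 and N3 make a ring of four atoms at the transition state.

What would one expect from the structures alone? The forecaster reasoned that a vinyl carbon travelling from one end of a three-atom unit to the other could not keep good overlap with both ends at once. It reasoned that the barrier should therefore be very high. The forecaster thought the hydroxyl group, the amino group, the lone pair on N3 and the vinyl pi system would soften the cost, and that they would keep the path from splitting into fragments. A single transition state with no intermediate was expected. The forecaster argued that the old bond would have to stretch before C5 could swing across, so that N3 would capture C5 only afterwards. It pictured a geometry that should sit midway between the two ends.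

Now I walk the path. I need conventions before any number. For the energies, the level is B3LYP-D3(BJ)/def2-SVP in the gas phase and the energies are given in electronic energy, unless something else is named; a barrier is counted from the minimum at the reactant end of the path. For the bonds, the bond orders are of Wiberg's kind, in the IAO basis.

I look at the start of the stretch, at the two bonds on C5. There, 1% into the stretch of the path in which the bonds change, the electronic energy at B3LYP-D3(BJ)/def2-SVP in the gas phase stands at 32.0 kcal/mol above the minimum at the reactant end of the path; C5-N3 is 2.19 Å long (bond order 0.09), C9-C5 is 1.55 Å long (0.97).

Next I want the top. Where does it lie? In the calculation, the transition state comes at 38% of the stretch of the path in which the bonds change. The climb to that point comes out as a barrier in electronic energy above the minimum at the reactant end of the path at B3LYP-D3(BJ)/def2-SVP in the gas phase that comes to 64.3 kcal/mol. A second level on the same geometry gives a barrier in electronic energy above the minimum at the reactant end of the path at ωB97M-V/def2-TZVP//B3LYP-D3(BJ)/def2-SVP in the gas phase that comes to 66.9 kcal/mol. On the height, then: the blind forecast of 50.0 kcal/mol for the barrier in electronic energy above the minimum at the reactant end of the path at B3LYP-D3(BJ)/def2-SVP in the gas phase lies 14.3 kcal/mol under the calculated value.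

What do the two bonds on C5 look like at the top? The computed bond orders say that C5-N3 is further along than C9-C5 at the transition state. I also note where each bond passes its midpoint: C5-N3 is half changed at 30% of the stretch of the path in which the bonds change, and C9-C5 is half changed at 45% of that stretch. As for the sequence, the blind forecast that C9-C5 would change before C5-N3 along the path has the numbers leaning against it: they put C5-N3 ahead, though not by enough on every measure for a firm call.

Concerning the place of the saddle point between the two ends, the forecast that the transition state would be central holds: judged by how far the bond changes have come, the transition state is central.

I move on to the product end and look at the same two distances again. At that end, 99% into the stretch of the path in which the bonds change, the electronic energy at B3LYP-D3(BJ)/def2-SVP in the gas phase stands at 23.2 kcal/mol above the minimum at the reactant end of the path; C5-N3 is 1.41 Å long (bond order 1.05), C9-C5 is 2.57 Å long (0.03).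

One question is left, the count of stages. The blind forecast that the path would run in one stage holds: the path has a single stage.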